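`CC(=O)[N-:2][N+:7](C)=[CH2:3].C1COC([C:1]#[CH:4])O1`

Notes to self on this step, starting from the drawn structures. In the dipole, N2 carries the acetyl group and the formal negative charge. N7 carries a methyl group and the formal positive charge, and C3 is a bare methylene end double-bonded to N7. In the partner, C4 is the terminal alkyne carbon with its hydrogen. C1 is the internal alkyne carbon and carries a cyclic acetal. That acetal is a five-membered ring with two oxygens.

The whole step, labelled: `CC(=O)[N-:2][N+:7](C)=[CH2:3].C1COC([C:1]#[CH:4])O1>>CC(=O)[N:2]1[N:7](C)[CH2:3][CH:4]=[C:1]1C1OCCO1`.

As drawn, from left to right, this step is a 1,3-dipolar cycloaddition of an azomethine imine to an alkyne.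

C3-C4 forms and N2-C1 forms. C3-N7 drops to a single bond, and C4-C1, triple as drawn, is double in the product. The product holds a new five-membered ring with two adjacent nitrogens.

The forecaster reasoned that the acetyl group on N2 would spread the negative charge and raise the barrier. The cyclic acetal was thought to be only weakly withdrawing. It reasoned that a terminal alkyne would be a reasonable partner but not an especially fast one. On the energy of the whole step, the forecaster reasoned that two pi bonds would be traded for two new single bonds. It expected the charge separation of the dipole to be quenched in a neutral ring. It concluded that the reaction energy would be strongly negative.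

Now the height of the climb. The setting, unless another is named: electronic energy, ωB97M-V/def2-TZVP//B3LYP-D3(BJ)/def2-SVP, the gas phase, with a barrier measured from the complex of the two partners. The calculation arrives at a barrier that comes to 12.9 kcal/mol above the complex of the two partners, in electronic energy at ωB97M-V/def2-TZVP//B3LYP-D3(BJ)/def2-SVP in the gas phase. The blind forecast of 17.0 kcal/mol for the barrier in electronic energy above the complex of the two partners at ωB97M-V/def2-TZVP//B3LYP-D3(BJ)/def2-SVP in the gas phase lies 4.1 kcal/mol over the calculated value.

Next, the kind of energy. Zero-point energy is the vibrational energy that a molecule keeps at absolute zero. Adding that term brings a barrier that comes to 13.5 kcal/mol above the complex of the two partners, in electronic energy with zero-point energy at ωB97M-V/def2-TZVP//B3LYP-D3(BJ)/def2-SVP in the gas phase.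

Enthalpy comes next, with a barrier that comes to 12.3 kcal/mol above the complex of the two partners, in enthalpy at ωB97M-V/def2-TZVP//B3LYP-D3(BJ)/def2-SVP in the gas phase.

Free energy brings a barrier that comes to 16.8 kcal/mol above the complex of the two partners, in free energy (harmonic, 1 atm) at ωB97M-V/def2-TZVP//B3LYP-D3(BJ)/def2-SVP in the gas phase. Treating the low modes separately leads to a barrier that comes to 15.2 kcal/mol above the complex of the two partners, in free energy (low modes after Grimme, 1 atm) at ωB97M-V/def2-TZVP//B3LYP-D3(BJ)/def2-SVP in the gas phase.

Now other methods on the same geometries. One set of structures, the saddle point and the minima on both sides as optimised at B3LYP-D3(BJ)/def2-SVP, gives a barrier in electronic energy above the complex of the two partners in the gas phase of 9.9 kcal/mol at B3LYP-D3(BJ)/def2-SVP, 11.7 kcal/mol at B3LYP-D3(BJ)/def2-TZVP, 11.2 kcal/mol at M06-2X/6-31G(d), 13.6 kcal/mol at ωB97X-D/6-311+G(d,p) and 12.9 kcal/mol at ωB97M-V/def2-TZVP.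

Solvent comes last. Going from the gas phase to a conductor-like polarizable continuum model of toluene at B3LYP-D3(BJ)/def2-SVP, in electronic energy, moves the barrier, counted from the complex of the two partners, by 0.6 kcal/mol: the two values count as about the same. Going from the gas phase to the SMD (solvation model based on density) continuum model of toluene at B3LYP-D3(BJ)/def2-SVP, in electronic energy, moves the barrier, counted from the complex of the two partners, by 0.1 kcal/mol: the two values count as about the same. Going from the gas phase to the SMD (solvation model based on density) continuum model of acetonitrile at B3LYP-D3(BJ)/def2-SVP, in electronic energy, moves the barrier, counted from the complex of the two partners, by 0.5 kcal/mol: the two values count as about the same.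

Finally, where the step leads. The step carries a reaction energy of -59.2 kcal/mol between the minima at the two ends of the path, in electronic energy at ωB97M-V/def2-TZVP//B3LYP-D3(BJ)/def2-SVP in the gas phase. The blind forecast of -52.0 kcal/mol for the reaction energy in electronic energy between the minima at the two ends of the path at ωB97M-V/def2-TZVP//B3LYP-D3(BJ)/def2-SVP in the gas phase lies 7.2 kcal/mol over the calculated value.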